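What can be read off the drawings before any energy is known? The diene `[CH2:1]=[CH:6]/[CH:2]=[CH:4]/Cl` carries a chlorine on its end carbon C4, while its other end, C1, is a plain methylene. The partner `CC(=O)/[CH:5]=[CH:9]/Cl` has an acetyl group on C5 and a chlorine on C9. In the product `CC(=O)[C@H:5]1[C@H:4](Cl)[CH:2]=[CH:6][CH2:1][C@@H:9]1Cl` a six-membered ring has closed. C1-C9 forms and C4-C5 forms. C1-C6, C2-C4 and C9-C5 each drop to a single bond, and C6-C2 rises to a double bond. The reacting atoms make a ring of six at the transition state, which is exo, with the acetyl group's carbonyl s-cis to the reacting C9-C5 double bond.

How high would one put the climb from the drawings alone? The forecaster reasoned that the acetyl group pulls electron density out of the enone's double bond and should ease the addition. It thought that the two chlorines next to the forming bonds would get in the way and would weaken the diene as a donor, so the step should be somewhat slower than the parent case. For the energy released, the forecaster expected a large gain from trading two pi bonds for two sigma bonds. It reasoned that the lost conjugation between carbonyl and alkene should take a bit of that gain away.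

A barrier needs a convention, and here barriers are counted from the separated molecules; unless something else is named they are given in electronic energy, in the gas phase, at ωB97M-V/def2-TZVP//B3LYP-D3(BJ)/def2-SVP. The saddle point then stands as a 17.1 kcal/mol barrier in electronic energy above the separated molecules at ωB97M-V/def2-TZVP//B3LYP-D3(BJ)/def2-SVP in the gas phase. On the height of the climb, the blind forecast of 22.0 kcal/mol for the barrier in electronic energy above the separated molecules at ωB97M-V/def2-TZVP//B3LYP-D3(BJ)/def2-SVP in the gas phase was 4.9 kcal/mol too high. What lies on the far side? The ring is reached with a -49.3 kcal/mol reaction energy in electronic energy between the separate, relaxed molecules of the two sides at ωB97M-V/def2-TZVP//B3LYP-D3(BJ)/def2-SVP in the gas phase. The blind forecast of -37.0 kcal/mol for the reaction energy in electronic energy between the separate, relaxed molecules of the two sides at ωB97M-V/def2-TZVP//B3LYP-D3(BJ)/def2-SVP in the gas phase was 12.3 kcal/mol too high.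

Which number does the same saddle point give at other levels? Side by side, on the geometries optimised at B3LYP-D3(BJ)/def2-SVP, the saddle point's and those of the minima on both sides, the barrier in electronic energy above the separated molecules in the gas phase comes to 9.5 kcal/mol at B3LYP-D3(BJ)/def2-SVP, 9.9 kcal/mol at B3LYP-D3(BJ)/6-31G(d), 13.0 kcal/mol at M06-2X/6-31G(d), 16.4 kcal/mol at M06-2X/def2-TZVP and 17.1 kcal/mol at ωB97M-V/def2-TZVP. Taking the geometry's own level as the reference, set against B3LYP-D3(BJ)/def2-SVP, B3LYP-D3(BJ)/6-31G(d)//B3LYP-D3(BJ)/def2-SVP moves the barrier, counted from the separated molecules, by 0.4 kcal/mol, which counts as about the same, both in electronic energy in the gas phase. With another functional, set against B3LYP-D3(BJ)/def2-SVP, M06-2X/6-31G(d)//B3LYP-D3(BJ)/def2-SVP raises the barrier, counted from the separated molecules, by 3.5 kcal/mol, both in electronic energy in the gas phase. Finally, set against B3LYP-D3(BJ)/def2-SVP, M06-2X/def2-TZVP//B3LYP-D3(BJ)/def2-SVP raises the barrier, counted from the separated molecules, by 6.9 kcal/mol, both in electronic energy in the gas phase.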